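`[H]/[N:7]=[C:8](/O)[C:9](C)=C=C`

Three atoms, N7, C8 and C9, make up the ring in which the bonds change at the saddle point. In the reactant `[H]/[N:7]=[C:8](/O)[C:9](C)=C=C` the carbon C8 carries a hydroxyl group, is doubly bonded to N7 and is singly bonded to C9, the methyl-bearing end of an allene.

What has to happen to reach `[H]/[O+]=[C-:8]\[NH:7][C:9](C)=C=C`? The C8-C9 bond breaks. The C9-N7 bond forms. The allenyl carbon thus passes from C8 to its neighbour N7, and C8 is left with two partners only, the oxygen and N7. As drawn, the product bears a formal negative charge on C8 and a formal positive charge on the oxygen.

Where do the structures come from? The saddle point and the minima on both sides of it were optimised at B3LYP-D3(BJ)/def2-SVP, and each further level is a single point on those structures.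

How is the climb counted? For everything below, barriers are counted from the minimum at the reactant end of the path; unless something else is named they are given in electronic energy, in the gas phase, at B3LYP-D3(BJ)/def2-SVP.

How high is the saddle point at the geometry's own level? The optimisation yields a barrier of 86.9 kcal/mol in electronic energy above the minimum at the reactant end of the path at B3LYP-D3(BJ)/def2-SVP in the gas phase.

What does the same step cost at the other two levels? One single-point evaluation leads to a barrier of 86.7 kcal/mol in electronic energy above the minimum at the reactant end of the path at B3LYP/def2-SVP//B3LYP-D3(BJ)/def2-SVP in the gas phase. The other leads to a barrier of 87.8 kcal/mol in electronic energy above the minimum at the reactant end of the path at ωB97M-V/def2-TZVP//B3LYP-D3(BJ)/def2-SVP in the gas phase.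

Where does the product end of the path lie? The calculation finds a 39.9 kcal/mol reaction energy in electronic energy between the minima at the two ends of the path at B3LYP-D3(BJ)/def2-SVP in the gas phase. Next to it stands a 40.1 kcal/mol reaction energy in electronic energy between the minima at the two ends of the path at B3LYP/def2-SVP//B3LYP-D3(BJ)/def2-SVP in the gas phase. The third value is a 40.8 kcal/mol reaction energy in electronic energy between the minima at the two ends of the path at ωB97M-V/def2-TZVP//B3LYP-D3(BJ)/def2-SVP in the gas phase.

How much does the barrier of this one saddle point depend on the level named with it? In electronic energy in the gas phase, the change from B3LYP-D3(BJ)/def2-SVP to B3LYP/def2-SVP//B3LYP-D3(BJ)/def2-SVP moves the barrier, counted from the minimum at the reactant end of the path, by 0.2 kcal/mol, which counts as about the same. In electronic energy in the gas phase, the change from B3LYP-D3(BJ)/def2-SVP to ωB97M-V/def2-TZVP//B3LYP-D3(BJ)/def2-SVP moves the barrier, counted from the minimum at the reactant end of the path, by 0.9 kcal/mol, which counts as about the same.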